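`Br[C:7]([CH:3]=[CH2:5])=[CH2:1].CO/[CH:4]=[CH:9]/C=O`

Six atoms make up the ring in which the bonds change: C1, C7, C3 and C5 of the diene `Br[C:7]([CH:3]=[CH2:5])=[CH2:1]`, and C4 and C9 of the dienophile `CO/[CH:4]=[CH:9]/C=O`. C7 bears the bromine, C4 the methoxy group and C9 the aldehyde group. Two bonds form, C5-C9 and C1-C4, and they close the six-membered carbocycle of `CO[C@H:4]1[CH2:1][C:7](Br)=[CH:3][CH2:5][C@@H:9]1C=O`. In the same step C5-C3 drops to a single bond, C7-C1 drops to a single bond, C9-C4 drops to a single bond, and C3-C7 rises to a double bond. The diene reacts in its s-cis form and the transition state is endo. There is one saddle point, yet several questions are open about the height assigned to it. From which starting point is the height counted? How does the height depend on the level of theory applied to the fixed geometries? Does the surrounding medium move it?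

A convention comes before any energy: barriers are counted from the separated molecules; unless something else is named they are given in electronic energy, in the gas phase, at ωB97M-V/def2-TZVP//B3LYP-D3(BJ)/def2-SVP. For the ring closure the calculation finds a 23.4 kcal/mol barrier in electronic energy above the separated molecules at ωB97M-V/def2-TZVP//B3LYP-D3(BJ)/def2-SVP in the gas phase. The count can also begin at a second starting point. Taken from there, the climb comes out as a 22.6 kcal/mol barrier in electronic energy above the complex of the two partners at ωB97M-V/def2-TZVP//B3LYP-D3(BJ)/def2-SVP in the gas phase.

Next comes the level of theory. Side by side, with the saddle point and the minima on both sides kept as optimised at B3LYP-D3(BJ)/def2-SVP, the barrier in electronic energy above the separated molecules in the gas phase comes to 16.7 kcal/mol at B3LYP-D3(BJ)/def2-SVP, 16.2 kcal/mol at B3LYP-D3(BJ)/6-31G(d), 23.0 kcal/mol at M06-2X/def2-TZVP, 24.9 kcal/mol at ωB97X-D/def2-TZVP and 23.4 kcal/mol at ωB97M-V/def2-TZVP. Each shift is referred to the level of the geometry itself. In the first case, going from B3LYP-D3(BJ)/def2-SVP to B3LYP-D3(BJ)/6-31G(d)//B3LYP-D3(BJ)/def2-SVP, in electronic energy in the gas phase, moves the barrier, counted from the separated molecules, by 0.4 kcal/mol, which counts as about the same. In the second, going from B3LYP-D3(BJ)/def2-SVP to M06-2X/def2-TZVP//B3LYP-D3(BJ)/def2-SVP, in electronic energy in the gas phase, raises the barrier, counted from the separated molecules, by 6.3 kcal/mol. In the third, going from B3LYP-D3(BJ)/def2-SVP to ωB97X-D/def2-TZVP//B3LYP-D3(BJ)/def2-SVP, in electronic energy in the gas phase, raises the barrier, counted from the separated molecules, by 8.2 kcal/mol.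

The question of the medium is taken up at the end, in four variants. As the opening variant, going from the gas phase to a conductor-like polarizable continuum model of acetonitrile at B3LYP-D3(BJ)/def2-SVP, in electronic energy, moves the barrier, counted from the separated molecules, by 0.8 kcal/mol, which counts as about the same. Next to it, going from the gas phase to the SMD (solvation model based on density) continuum model of acetonitrile at B3LYP-D3(BJ)/def2-SVP, in electronic energy, moves the barrier, counted from the separated molecules, by 0.3 kcal/mol, which counts as about the same. Then, going from the gas phase to a conductor-like polarizable continuum model of toluene at B3LYP-D3(BJ)/def2-SVP, in electronic energy, moves the barrier, counted from the separated molecules, by 0.5 kcal/mol, which counts as about the same. Finally, going from the gas phase to the SMD (solvation model based on density) continuum model of toluene at B3LYP-D3(BJ)/def2-SVP, in electronic energy, moves the barrier, counted from the separated molecules, by 0.4 kcal/mol, which counts as about the same.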